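Two bonds have to be made in `[N-:8]=[N+:6]=[O:1].CC(C)[C:5]#[C:3]C>>CC(C)[c:5]1[n:8][n:6][o:1][c:3]1C`: O1-C3 and N8-C5. None of the links between atoms is cut as drawn. O1 bonds to C3, the carbon that carries the methyl group, and N8 bonds to C5, the carbon that carries the isopropyl group. The product ring holds five atoms: O1, N6, N8, C5 and C3. The step drawn here, read from left to right, is a 1,3-dipolar cycloaddition of nitrous oxide to an alkyne.

The saddle point and the minima on both sides were optimised at B3LYP-D3(BJ)/def2-SVP. At that saddle point the reacting atoms form a ring of five atoms. A barrier I take from a paper is always a barrier at some level, and before I plan around one I want to see how far the number depends on that choice. How high is the barrier at the level that found these structures? What do other levels give on the same optimised structures? And what does the reaction energy come to at each of them?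

For the energies that come next, the setting, unless another is named: electronic energy, B3LYP-D3(BJ)/def2-SVP, the gas phase, with a barrier measured from the separated molecules. The calculation starts with a 22.7 kcal/mol barrier above the separated molecules, in electronic energy at B3LYP-D3(BJ)/def2-SVP in the gas phase. A single point with the same functional on another basis set gives a 20.9 kcal/mol barrier above the separated molecules, in electronic energy at B3LYP-D3(BJ)/6-31G(d)//B3LYP-D3(BJ)/def2-SVP in the gas phase. Another functional on that basis set gives a 26.6 kcal/mol barrier above the separated molecules, in electronic energy at M06-2X/6-31G(d)//B3LYP-D3(BJ)/def2-SVP in the gas phase. Yet another functional, on the basis set of the optimisation and on those same geometries, gives a 27.5 kcal/mol barrier above the separated molecules, in electronic energy at ωB97X-D/def2-SVP//B3LYP-D3(BJ)/def2-SVP in the gas phase. The final single point keeps that functional with a new basis set and yields a 31.1 kcal/mol barrier above the separated molecules, in electronic energy at ωB97X-D/def2-TZVP//B3LYP-D3(BJ)/def2-SVP in the gas phase.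

Now the product side, in the same order. The optimisation level itself has a reaction energy that comes to -45.4 kcal/mol between the separate, relaxed molecules of the two sides, in electronic energy at B3LYP-D3(BJ)/def2-SVP in the gas phase. The first single point gives a reaction energy that comes to -49.6 kcal/mol between the separate, relaxed molecules of the two sides, in electronic energy at B3LYP-D3(BJ)/6-31G(d)//B3LYP-D3(BJ)/def2-SVP in the gas phase. The second gives a reaction energy that comes to -51.9 kcal/mol between the separate, relaxed molecules of the two sides, in electronic energy at M06-2X/6-31G(d)//B3LYP-D3(BJ)/def2-SVP in the gas phase. The third gives a reaction energy that comes to -49.3 kcal/mol between the separate, relaxed molecules of the two sides, in electronic energy at ωB97X-D/def2-SVP//B3LYP-D3(BJ)/def2-SVP in the gas phase. The fourth gives a reaction energy that comes to -43.6 kcal/mol between the separate, relaxed molecules of the two sides, in electronic energy at ωB97X-D/def2-TZVP//B3LYP-D3(BJ)/def2-SVP in the gas phase.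

Back to the barrier, which is the number I plan around. How far does each single point lie from the level of the optimisation? Starting with the same functional on the other basis set, with B3LYP-D3(BJ)/def2-SVP as the reference, B3LYP-D3(BJ)/6-31G(d)//B3LYP-D3(BJ)/def2-SVP gives a barrier, counted from the separated molecules, that is 1.8 kcal/mol lower, in electronic energy in the gas phase. For the second single point, with B3LYP-D3(BJ)/def2-SVP as the reference, M06-2X/6-31G(d)//B3LYP-D3(BJ)/def2-SVP gives a barrier, counted from the separated molecules, that is 3.9 kcal/mol higher, in electronic energy in the gas phase. For the third, with B3LYP-D3(BJ)/def2-SVP as the reference, ωB97X-D/def2-SVP//B3LYP-D3(BJ)/def2-SVP gives a barrier, counted from the separated molecules, that is 4.8 kcal/mol higher, in electronic energy in the gas phase. And for the fourth, with B3LYP-D3(BJ)/def2-SVP as the reference, ωB97X-D/def2-TZVP//B3LYP-D3(BJ)/def2-SVP gives a barrier, counted from the separated molecules, that is 8.4 kcal/mol higher, in electronic energy in the gas phase.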